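The alkene `CC(C)(C)O[CH:8]=[C:3](C)C` carries a tert-butoxy group and one hydrogen on C8, and two methyl groups on C3. Its partner `[CH:6]#[N+:4][NH-:2]` has one hydrogen on C6, a positive formal charge on N4, and a hydrogen and a negative formal charge on N2. The step as drawn is `[CH:6]#[N+:4][NH-:2].CC(C)(C)O[CH:8]=[C:3](C)C>>CC(C)(C)O[C@H:8]1[CH:6]=[N:4][NH:2][C:3]1(C)C`.

As drawn, from left to right, this step is a 1,3-dipolar cycloaddition of a nitrile imine to an alkene.

Which bonds have to change? Two bonds form, C6-C8 and N2-C3. C8-C3 drops to a single bond, and C6-N4 is drawn triple on the left and double on the right. Each new bond joins an end of the three-atom chain to a carbon of the alkene, so C6, N4, N2, C3 and C8 close into a ring in the product. In that ring the tert-butoxy group on C8 stands next to C6, and the two methyl groups on C3 stand next to N2.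

Where do the structures of this step come from? The saddle point, at which the reacting atoms form a ring of five atoms, and the minima on both sides were optimised at B3LYP-D3(BJ)/def2-SVP. The energies at PBE0-D3(BJ)/def2-TZVP and ωB97X-D/def2-TZVP are single points on those geometries. The level is B3LYP-D3(BJ)/def2-SVP in the gas phase, the energies are given in electronic energy and a barrier is counted from the separated molecules, unless something else is named.

What does a change of level do to the barrier of this one saddle point? The next level to take is PBE0-D3(BJ)/def2-TZVP. For these structures, from B3LYP-D3(BJ)/def2-SVP to PBE0-D3(BJ)/def2-TZVP//B3LYP-D3(BJ)/def2-SVP the barrier, counted from the separated molecules, rises by 1.8 kcal/mol; both barriers are in electronic energy in the gas phase. The remaining level is ωB97X-D/def2-TZVP. On the same structures, from B3LYP-D3(BJ)/def2-SVP to ωB97X-D/def2-TZVP//B3LYP-D3(BJ)/def2-SVP the barrier, counted from the separated molecules, rises by 5.6 kcal/mol; both barriers are in electronic energy in the gas phase.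

How high, then, is the barrier at each level? One set of structures, the saddle point and the minima on both sides as optimised at B3LYP-D3(BJ)/def2-SVP, gives a barrier in electronic energy above the separated molecules in the gas phase of 9.3 kcal/mol at B3LYP-D3(BJ)/def2-SVP, 11.1 kcal/mol at PBE0-D3(BJ)/def2-TZVP and 14.9 kcal/mol at ωB97X-D/def2-TZVP.

What about the whole step, from the separate molecules to the ring? The calculation arrives at a -59.3 kcal/mol reaction energy at B3LYP-D3(BJ)/def2-SVP in the gas phase, in electronic energy, between the separate, relaxed molecules of the two sides. The single points on the same minima come to a -63.1 kcal/mol reaction energy at PBE0-D3(BJ)/def2-TZVP//B3LYP-D3(BJ)/def2-SVP in the gas phase, in electronic energy, between the separate, relaxed molecules of the two sides. The remaining level yields a -62.6 kcal/mol reaction energy at ωB97X-D/def2-TZVP//B3LYP-D3(BJ)/def2-SVP in the gas phase, in electronic energy, between the separate, relaxed molecules of the two sides.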